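`O=c1o[cH:4][cH:8][cH:9][c:5]1F.c1coc([C:3]#[CH:7])c1>>O=C1O[C@H:4]2[CH:8]=[CH:9][C@:5]1(F)[CH:7]=[C:3]2c1ccco1`

`O=c1o[cH:4][cH:8][cH:9][c:5]1F.C[Si](C)(C)[C:3]#[CH:7]>>C[Si](C)(C)[C:3]1=[CH:7][C@:5]2(F)C(=O)O[C@H:4]1[CH:8]=[CH:9]2`

The two reactions drawn here belong to one class: read from left to right, each is a Diels-Alder reaction of a 2-pyrone with an alkyne.

One swap between the two drawings: the group on C3. The 2-furyl member has a 2-furyl ring there, the trimethylsilyl member a trimethylsilyl group, and every other atom is shared.

Shared partner first. The pyrone is a six-membered ring of five carbons and one oxygen, a lactone with its carbonyl carbon bonded to that ring oxygen. Going round from the ring oxygen, the chain runs C4, C8, C9, C5; each of the first three carries a hydrogen, and C5 holds the fluorine and is bonded to the carbonyl carbon. That chain is the diene, with C4 and C5 as its ends. The other partner is a terminal alkyne: C3 triple-bonded to C7, with a hydrogen on C7.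

Two bonds form: C5-C7 and C4-C3. Nothing breaks as drawn. In the same step C9-C8 rises to a double bond, C5-C9 and C8-C4 each drop to a single bond, and C7-C3 is a double bond in the product.

The changed group stands directly on a reacting atom: C3 gains the new bond to C4. The furan ring has five members, one of them oxygen, and it is attached through the carbon next to that oxygen. In the other group, silicon is attached directly and bears three methyl groups.

Each product is a bicycle with C4 and C5 as bridgeheads, linked by three two-atom bridges: C8 and C9, C7 and C3, and the lactone's carbonyl carbon and ring oxygen. The fluorine stays on C5, and the varied group stays on C3, next to bridgehead C4.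

Every barrier below is an electronic energy in the gas phase; two barriers that lie 1.0 kcal/mol or less apart count as too close to call; for either member a barrier is the height above the separated molecules; one set of geometries, from B3LYP-D3(BJ)/def2-SVP, serves both levels.

At B3LYP/def2-SVP one finds a barrier of 23.8 kcal/mol for the 2-furyl member and of 25.3 kcal/mol for the trimethylsilyl member, a gap of 1.5 kcal/mol with the 2-furyl member as the lower.

At B3LYP-D3(BJ)/def2-SVP the barrier is 15.1 kcal/mol for the 2-furyl member and 14.9 kcal/mol for the trimethylsilyl member; the gap, 0.2 kcal/mol, is too close to call.

Between B3LYP/def2-SVP and B3LYP-D3(BJ)/def2-SVP the two barriers move by -8.7 kcal/mol (the 2-furyl member) and -10.4 kcal/mol (the trimethylsilyl member); the gap between the two, counted as the trimethylsilyl member's barrier less the 2-furyl member's, changes from +1.5 kcal/mol to -0.2 kcal/mol, by 1.7 kcal/mol.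

Across 533 counted pairs of 315 reactions in this class, the sizes of the moves have these medians: 9.3 kcal/mol for a barrier, 0.9 kcal/mol for a gap; for eight of ten gaps the move is 2.0 kcal/mol or less; where the gap is called at B3LYP/def2-SVP, in 329 pairs, the order holds at B3LYP-D3(BJ)/def2-SVP in 238, turns in 6 and is too close to call in 85; this pair is one of those counted.

If a further pair of this class is in question, the gap at B3LYP-D3(BJ)/def2-SVP is estimated as the gap at B3LYP/def2-SVP, plus or minus 2.0 kcal/mol in eight cases of ten; a barrier by itself moves by 9.3 kcal/mol in the median, at least twice as far as a gap (0.9 kcal/mol); what is counted is what the change of level does to a pair's gap, not the error of either level.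

For this pair the gap's move is 1.7 kcal/mol: within the 2.0 kcal/mol that covers eight cases of ten; the 2-furyl member has the lower barrier at B3LYP/def2-SVP; at B3LYP-D3(BJ)/def2-SVP the two are too close to call.

How often such an estimate holds was counted on some computed cases of the class; for further cases it may hold less often.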